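Which bonds change in `C=C[CH2:1][CH2:4][S@:2](C)=[O:6]>>C=C[CH:1]=[CH2:4].C[S:2][OH:6]`, and what does each molecule become? The step drawn here, read from left to right, is a sulfoxide syn elimination. The bond H1-O6 has to be made, and the bonds H1-C1 and C4-S2 have to be broken. C1-C4 rises to a double bond. The reactant `C=C[CH2:1][CH2:4][S@:2](C)=[O:6]` is an open-chain sulfoxide with a vinyl group at the end of its carbon chain. The product side has two molecules, the diene `C=C[CH:1]=[CH2:4]` and methanesulfenic acid `C[S:2][OH:6]`. H1 is bound to C1, the carbon bearing the vinyl group, on the reactant side and to O6 on the product side. C4 is a methylene carbon bound to sulfur S2 in the reactant and a methylene end of the diene in the product. O6 is drawn with a double bond to S2 in the reactant and with a single bond to S2 in the product, where it is a hydroxyl oxygen. S2 is drawn as a stereocentre in the reactant and carries no stereo mark in the product. Everything here is at B3LYP-D3(BJ)/def2-SVP in the gas phase, the geometries and harmonic frequencies too; each reaction energy is the difference between the separate, relaxed molecules of the two sides: what the product side has, less what the reactant side has; the class is one in which one molecule becomes two. For this step the calculation gives a reaction energy of 7.2 kcal/mol in electronic energy and of 4.5 kcal/mol with zero-point energy: its correction is -2.7 kcal/mol. Zero-point energy is what vibrations hold even at absolute zero; two molecules made from one have fewer vibrations together than the one had. Leaving the class aside and counting all 8,144 computed steps in which one molecule becomes two, none larger than 24 non-hydrogen atoms, the middle one of the corrections is -3.8 kcal/mol; four in five stay between -5.0 kcal/mol and -2.4 kcal/mol; a step of an unknown class can go by this: take 3.8 kcal/mol off its electronic reaction energy, give or take 1.4 kcal/mol. Counting this class alone, 93 steps give a median correction of -2.9 kcal/mol, four in five between -3.2 kcal/mol and -2.5 kcal/mol; the step told here stands inside that range. With the class known, take 2.9 kcal/mol off a further step's electronic reaction energy to get the one with zero-point energy, with a margin of 0.4 kcal/mol, that range's farthest reach from its median; what the margin covers is the correction's spread, not the error of a reaction energy. For this step the count of molecules alone leads to 3.4 kcal/mol, the calculation to 4.5 kcal/mol: a gap of 1.1 kcal/mol, inside the count's margin of 1.4 kcal/mol. The class's rule, worked likewise: 7.2 kcal/mol less 2.9 kcal/mol gives 4.3 kcal/mol, 0.2 kcal/mol from the computed 4.5 kcal/mol, inside the class's margin of 0.4 kcal/mol; here the class's rule comes nearer. The def2-SVP basis is too small for the bonds of oxidised sulfur. This step's electronic reaction energy is better taken from ωB97M-V/def2-TZVP, which on the same geometries gives +15.3 kcal/mol.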